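`CC(C)(C)Oc1cc[c:6](-[c:8]2[n:2][o:9][c:4](=O)[o:3]2)o1>>CC(C)(C)Oc1cc[c:6]([N:2]=[C:8]=[O:3])o1.O=[C:4]=[O:9]`

`O=[c:4]1[o:9][n:2][c:8](-[c:6]2ccc(C(F)(F)F)o2)[o:3]1>>O=[C:4]=[O:9].FC(F)(F)c1cc[c:6]([N:2]=[C:8]=[O:3])o1`

Read from left to right, both reactions drawn here are of one class: each is a loss of carbon dioxide from a dioxazolone to an isocyanate (the Lossen type).

What stays the same in both: a furan ring, joined through its carbon C6 to C8 of a five-membered dioxazolone ring. Walking round that ring from C8 gives N2, O9, C4, O3 and back to C8. C4 also carries a carbonyl oxygen outside the ring, and that oxygen stays on C4. The atom labels are the same in the two members, so one list of bond changes covers the tert-butoxy member and the trifluoromethyl member.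

The list: C6-N2 forms, C6-C8 breaks, N2-O9 breaks, C4-O3 breaks. Note to self: C6 swaps C8 for N2 as its neighbour. C8-O3 rises to a double bond, and O9-C4 rises to a double bond.

The one thing changed is a single group on the furan ring. In the tert-butoxy member it is a tert-butoxy group, bound through its oxygen; in the trifluoromethyl member it is a trifluoromethyl group, bound through its carbon. It sits on the unlabelled ring carbon that shares the ring oxygen with C6. That carbon is neither a reacting atom nor bonded to one, and it gains and loses no bond.

Each reaction gives two products. One is the furyl isocyanate, with N2 on C6, C8 between N2 and O3, and the group still in its place on the ring. The other is carbon dioxide, built from C4, O9 and the carbonyl oxygen.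

One set of geometries, from B3LYP-D3(BJ)/def2-SVP, serves both levels; all barriers here are electronic energies in the gas phase; either member's barrier starts from the reactant at its lowest located minimum; a gap is called only where it is larger than 1.0 kcal/mol.

The tert-butoxy member comes to a barrier of 37.8 kcal/mol at B3LYP-D3(BJ)/def2-SVP, the trifluoromethyl member to one of 40.8 kcal/mol; the gap is 3.0 kcal/mol, and the lower barrier is the tert-butoxy member's.

At ωB97M-V/def2-TZVP the barrier is 42.1 kcal/mol for the tert-butoxy member and 43.6 kcal/mol for the trifluoromethyl member: the two lie 1.5 kcal/mol apart, and the tert-butoxy member has the lower barrier.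

From B3LYP-D3(BJ)/def2-SVP to ωB97M-V/def2-TZVP the tert-butoxy member's barrier moves by +4.3 kcal/mol and the trifluoromethyl member's by +2.8 kcal/mol; the gap, the trifluoromethyl member's barrier less the tert-butoxy member's, goes from +3.0 kcal/mol to +1.5 kcal/mol: a move of 1.5 kcal/mol.

Among 269 counted pairs that 190 reactions of the class form, the same change of level moves a barrier by 3.3 kcal/mol in the median and a pair's gap by 0.3 kcal/mol, sizes without sign; eight of ten gaps move by 0.7 kcal/mol or less; of the 63 pairs whose gap is called at B3LYP-D3(BJ)/def2-SVP, the order is kept at ωB97M-V/def2-TZVP by 34, turned round by 1 and too close to call for 28; this pair is one of those counted.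

With a further pair of the class in view, carry the gap over from B3LYP-D3(BJ)/def2-SVP to ωB97M-V/def2-TZVP unchanged and allow 0.7 kcal/mol, which covers eight cases of ten; the barriers themselves move at least twice as far: 3.3 kcal/mol in the median against 0.3 kcal/mol; what is counted is how the change of level carries through a pair, not the error of either level.

This pair's own move of the gap, 1.5 kcal/mol, lies beyond the 0.7 kcal/mol of eight in ten; and the order stands: the lower barrier is the tert-butoxy member's at B3LYP-D3(BJ)/def2-SVP and at ωB97M-V/def2-TZVP.

How often such an estimate holds was counted on some computed cases of the class; for further cases it may hold less often.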